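`C[Si](C)(C)O[CH2:4][CH2:7][O:8][C:1](C)=[O:9]`

On the alkyl side of this ester, a chain of two carbons links the ester oxygen to a trimethylsilyl ether oxygen: C7 bears the ester oxygen O8, and its neighbour C4 bears the silyl ether oxygen. As drawn, the step is `C[Si](C)(C)O[CH2:4][CH2:7][O:8][C:1](C)=[O:9]>>C[C:1]([OH:9])=[O:8].C[Si](C)(C)O[CH:4]=[CH2:7]`. The step drawn here, read from left to right, is an ester pyrolysis (syn elimination of an acid from a carboxylic or carbonic ester).

The reactant is neutral, and so are both products, acetic acid and the vinyl silyl ether; no atom in any of the three carries a formal charge. Beside its silyl ether oxygen and C7, the saturated carbon C4 carries two hydrogens, and H4 is the one that reacts. C7 carries two hydrogens of its own besides O8. In the acetyl part, the carbonyl carbon C1 bears a methyl group, the singly bonded O8 and the doubly bonded O9. No bond to silicon changes.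

H4-C4 breaks and H4-O9 forms, which carries the hydrogen from the chain to the carbonyl oxygen. C7-O8 breaks, and this parts the acetyl unit from the chain. C4-C7 rises to a double bond. O8-C1 rises to a double bond, and C1-O9 drops to a single bond. At the saddle point the reacting atoms H4, C4, C7, O8, C1 and O9 form a ring of six atoms. In the acid, O8 is now the carbonyl oxygen and O9 bears the former H4. In the ether, the silyl ether oxygen stays on C4, and C7 is now a terminal methylene carbon.

The geometries come from B3LYP-D3(BJ)/def2-SVP; the barriers, electronic energies in the gas phase, count from the reactant at its lowest located minimum. Between M06-2X/def2-TZVP and ωB97M-V/def2-TZVP this step's barrier moves by -2.9 kcal/mol: from 59.0 kcal/mol to 56.1 kcal/mol. For that change the class's median is -2.4 kcal/mol over 95 steps computed alike; eight of ten lie between -2.8 kcal/mol and -1.7 kcal/mol; this step lies under the lower end of that span. In eight of ten or more of these steps the class's median, added to the barrier at M06-2X/def2-TZVP, gave the barrier at ωB97M-V/def2-TZVP to within 0.7 kcal/mol: on a next step of the class computed alike allow for that much. For this step the sum is 56.6 kcal/mol and the barrier at ωB97M-V/def2-TZVP 56.1 kcal/mol: 0.5 kcal/mol apart, within the allowance; that allowance is the span's longer side: a step can lie beyond the nearer end of the span and within the allowance; taken as it is, the barrier at M06-2X/def2-TZVP misses that at ωB97M-V/def2-TZVP by 2.9 kcal/mol; this step is itself among the 95 steps counted.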